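In `C=[C:3]([NH:2]C)[C@@:9](C)(N)[C:5]#N>>C=[C:3]=[C:9](C)N.C[NH:2][C:5]#N`, the reactant has two neighbouring carbons at its centre: C3 bears a methylene end through a double bond and the methylamino nitrogen N2, while C9, a stereocentre as drawn, bears a methyl group, an amino group and the cyano group whose carbon is C5. In this step, as in every member of its class, a carbon-nitrogen bond forms, a carbon-carbon bond breaks, a carbon-nitrogen bond breaks and a carbon-carbon single bond becomes a double bond; the members are steps that start from one molecule, all from two public data sets and recomputed here. For the class it counts which bonds change and which of them share an atom, nothing else in the molecule; no member has more than 10 non-hydrogen atoms. The reactant is an enamine at C3 and an aminonitrile at C9, with N2 and C5 three bonds apart through C3 and C9. N2-C5 forms, joining the methylamino nitrogen to the cyano carbon. C9-C5 breaks, which parts the cyano group from C9, and N2-C3 breaks, which parts the methylamino nitrogen from C3. C9-C3 rises to a double bond. At the saddle point, N2, C3, C9 and C5 form a ring of four atoms. One molecule gives two. The first is the allene `C=[C:3]=[C:9](C)N`, in which C3 bears two double bonds, one to the methylene carbon and one to C9, and C9, no longer a stereocentre, bears the methyl and amino groups. The second is methylcyanamide, `C[NH:2][C:5]#N`, in which N2 now bears C5 in place of C3. On geometries from B3LYP-D3(BJ)/def2-SVP throughout: electronic energies in the gas phase, with barriers from the minimum at the reactant end of the path. This step's barrier reads 93.2 kcal/mol at M06-2X/def2-TZVP and 92.0 kcal/mol at ωB97M-V/def2-TZVP, a move by -1.2 kcal/mol. Its class, 419 steps computed alike, has a median of +0.1 kcal/mol for that change, with eight of ten from -1.2 kcal/mol to +1.2 kcal/mol: this step lies at the lower edge of that span. The class's median move is small, +0.1 kcal/mol, so it is the allowance that counts; for a next step of this class computed alike, add the class's median to its barrier at M06-2X/def2-TZVP and allow 1.3 kcal/mol either way for the barrier at ωB97M-V/def2-TZVP: in the class itself that held for eight of ten or more of the steps. This step's own barriers, 93.2 kcal/mol at M06-2X/def2-TZVP and 92.0 kcal/mol at ωB97M-V/def2-TZVP, differ by 1.2 kcal/mol; with the median added the sum reads 93.3 kcal/mol and misses by 1.3 kcal/mol: within the allowance; on this step the median added makes the miss larger, not smaller. The 419 steps counted include this step.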